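The forecaster's first thought on seeing `[H]/N=C(/C)[C@@](C)(N)CO` is that we should expect the hydroxyl oxygen to migrate while the molecule splits. Let us put the labelled reaction on the board, `[H]/N=[C:3](/C)[C@@:6](C)(N)[CH2:2][OH:9]>>C[C:6](N)=[CH2:2].[H]/N=[C:3](/C)[OH:9]`, and read it slowly. O9 sits on the methylene carbon C2. C2 is bonded to the quaternary carbon C6, which also carries a methyl group, an amino group and the imine carbon C3. On the product side we have two molecules, `[CH2:2]=[C:6](C)N` and `[H]/N=[C:3](/C)[OH:9]`. The C3-O9 bond forms, the C6-C3 bond breaks, the C2-O9 bond breaks, and C6-C2 rises to a double bond. The four reacting atoms C2, C6, C3 and O9 form a ring of four atoms at the transition state.

Now the reasoning from the structures alone. The forecaster reasoned that such a tight ring would demand severe angle distortion at C6 and at O9. It reasoned that the orbital overlap for handing over the oxygen would be poor, so the barrier should be high. The forecaster thought that some features would soften the cost. The amino group on C6 was expected to donate into the developing carbon-carbon double bond. The imine nitrogen was expected to make C3 electrophilic enough to accept the oxygen. The forecaster judged that the exchange of bonds would give only a small driving force, so the transition state should sit midway along the path. Both breaking bonds were expected to be stretched substantially, and the forecaster guessed that C6-C3 would be stretched somewhat further than C2-O9.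

Let us go through the calculation in the order in which the questions come up, geometry first. We begin with the carbon-carbon bond that connects the two fragments. The optimised structures have a C6-C3 distance of 1.56 Å at the reactant end of the path and a C6-C3 distance of 1.88 Å at the transition state. On this distance, the forecast of 2.10 Å for C6-C3 was 0.22 Å too long.

Next we look at the bond that the oxygen leaves. In the calculation we find a C2-O9 distance of 1.42 Å at the reactant end of the path and a C2-O9 distance of 1.90 Å at the transition state. The forecast of 2.00 Å for C2-O9 was 0.10 Å too long, which counts as a hit. The guess that C6-C3 would be stretched further than C2-O9 did not hold: C2-O9 has lengthened more.

The third side of the ring is the new contact of the oxygen with the imine carbon. Here the saddle point shows a C3-O9 distance of 1.66 Å, and the far side of the path has a C3-O9 distance of 1.36 Å at the product end of the path.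

Lengths tell us where the atoms are; we also want to know how much bonding is left between them. A word on terms: by bond order is meant the Wiberg bond order in the IAO basis, by charge the IAO charge, at B3LYP-D3(BJ)/def2-SVP. The two bonds to oxygen come out with a bond order of 0.60 for C3-O9 at the transition state and a bond order of 0.44 for C2-O9. For the two breaking bonds side by side, the bond order of C6-C3 at the transition state, 0.53, is larger than that of C2-O9, 0.44. The bond between the quaternary carbon and the methylene carbon shows a bond order of 1.23 for C6-C2 at the transition state.

How far has each bond travelled between its two end values? For the oxygen's new bond, C3-O9 has made 57% of its change in bond order, and for its old one, C2-O9 has made 56% of its change in bond order. Along the path C3-O9 and C2-O9 change together. For the carbon-carbon bond, C6-C3 has made 43% of its change in bond order at the transition state. Over the whole set, the three forming and breaking bonds have made 52% of their change in bond order on average. As for the course of the reaction, the path runs in one stage. That brings us to where the saddle point lies on the path: the blind forecast that the transition state would be central holds: this is a central transition state.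

What remains is the energy. Before we write anything in that column, the convention: energies are given in electronic energy at ωB97M-V/def2-TZVP//B3LYP-D3(BJ)/def2-SVP in the gas phase, unless something else is named, and a barrier is counted from the minimum at the reactant end of the path. The balance between the two ends is a reaction energy of -0.1 kcal/mol in electronic energy between the minima at the two ends of the path at ωB97M-V/def2-TZVP//B3LYP-D3(BJ)/def2-SVP in the gas phase. For the height of the saddle point we have three functionals on the same structures, and we take them one at a time. The geometry's own method yields a barrier of 75.5 kcal/mol in electronic energy above the minimum at the reactant end of the path at B3LYP-D3(BJ)/def2-SVP in the gas phase. The second functional yields a barrier of 81.4 kcal/mol in electronic energy above the minimum at the reactant end of the path at M06-2X/def2-TZVP//B3LYP-D3(BJ)/def2-SVP in the gas phase. The third, our reference for this discussion, comes to a barrier of 79.7 kcal/mol in electronic energy above the minimum at the reactant end of the path at ωB97M-V/def2-TZVP//B3LYP-D3(BJ)/def2-SVP in the gas phase. Against that number, the blind forecast of 55.0 kcal/mol for the barrier in electronic energy above the minimum at the reactant end of the path at ωB97M-V/def2-TZVP//B3LYP-D3(BJ)/def2-SVP in the gas phase was 24.7 kcal/mol too low.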